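`O=[C:3]=[CH2:9].C=[CH:8]N=C=N`

Four atoms make up the ring in which the bonds change: C3, C8, H8 and C9. Its four sides are C3-C8, C8-H8, C9-H8 and C9-C3. Every side is a bond on my list of changes. I write the reaction out: `O=[C:3]=[CH2:9].C=[CH:8]N=C=N>>C=[C:8](N=C=N)[C:3](=O)[CH3:9]`.

I read the left side. In `[CH2:9]=[C:3]=O`, C3 carries the oxygen and is double-bonded to the methylene carbon C9. In `C=[CH:8]N=C=N`, C8 carries H8, a methylene end through a double bond, and a chain of nitrogen, carbon and nitrogen.

Now the right side. In `C=[C:8](N=C=N)[C:3]([CH3:9])=O`, C8 is bonded to C3 and has lost its hydrogen. C9 is now a methyl carbon, and H8 is one of its three hydrogens. C3 keeps its oxygen. The methylene end on C8 and the nitrogen chain stand as drawn on both sides. Nothing leaves: every atom of both reactants is still there.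

I commit to the list. C3-C8 is a new bond. C9-H8 is a new bond. C8-H8 breaks. C9-C3 drops to a single bond. Two bonds form and one breaks, all in this one ring.

Two things are open. Where along the path does the transition state lie? Do the bonds change together or one after the other? I fix my terms now. Unless something else is named, an energy here is an electronic energy at B3LYP-D3(BJ)/def2-SVP in the gas phase, and a barrier is counted from the complex of the two partners. By bond order is meant the Wiberg bond order in the IAO basis, by charge the IAO charge.

I go onto the path. There I look at H8, C3 and C8. At 49% of the stretch of the path in which the bonds change the electronic energy at B3LYP-D3(BJ)/def2-SVP in the gas phase is 48.9 kcal/mol above the complex of the two partners, with C9-H8 at 1.88 Å (bond order 0.07), C3-C8 at 1.84 Å (0.42), C8-H8 at 1.15 Å (0.65).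

Next I look for the top of the climb. Where does it stand? The transition state comes at 63% of the stretch of the path in which the bonds change, and judged by how far the bond changes have come, the transition state is central. How high is it? The calculation gives a barrier in electronic energy above the complex of the two partners at B3LYP-D3(BJ)/def2-SVP in the gas phase that comes to 54.9 kcal/mol. Beside it stands a barrier in electronic energy above the complex of the two partners at ωB97M-V/def2-TZVP//B3LYP-D3(BJ)/def2-SVP in the gas phase that comes to 58.7 kcal/mol. How many stages are there? The path has a single stage.

Now the question of order. I take the new bond between the two carbons. C3-C8 is half changed at 55% of the stretch of the path in which the bonds change. Then I take the bond that breaks. C8-H8 is half changed at 60% of that stretch. Then I take the new bond to H8. C9-H8 is half changed at 70% of that stretch.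

And at the saddle point itself, how do the three bonds stand against each other? C3-C8 and C8-H8 are about equally far along at the transition state, and at the transition state, C9-H8 is less advanced than C3-C8. For the two bonds of H8, at the transition state, C8-H8 is further along than C9-H8.

I move past the top and look at the same three bonds again, with my eye on what still ties H8 to C8. At 78% of the stretch of the path in which the bonds change the electronic energy at B3LYP-D3(BJ)/def2-SVP in the gas phase is 33.3 kcal/mol above the complex of the two partners, with C9-H8 at 1.34 Å (bond order 0.67), C3-C8 at 1.71 Å (0.78), C8-H8 at 1.77 Å (0.07).

At 78% of that stretch the path is not yet at its end: the energy there lies 63.8 kcal/mol above the minimum at the product end of the path. The calculation gives a reaction energy in electronic energy between the minima at the two ends of the path at B3LYP-D3(BJ)/def2-SVP in the gas phase that comes to -30.5 kcal/mol.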